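Bromine on one furan carbon, chlorine on one alkene carbon and an aldehyde group on the other alkene carbon: those are the groups at the reacting atoms of `Br[c:4]1o[cH:9][cH:1][cH:7]1.O=C/[CH:8]=[CH:5]/Cl>>O=C[C@H:8]1[C@@H:9]2O[C@@:4](Br)([CH:7]=[CH:1]2)[C@@H:5]1Cl`. The step drawn here, read from left to right, is a Diels-Alder reaction.

The left-hand molecule, `Br[c:4]1[cH:7][cH:1][cH:9]o1`, is a furan with one bromine. Its ring has five atoms: the oxygen, then C4, C7, C1 and C9 in turn. C4 stands next to the oxygen and carries the bromine. C9, on the other side of the oxygen, carries a hydrogen, and C7 and C1 each carry a hydrogen too. These four carbons are the diene. The partner, `O=C/[CH:8]=[CH:5]/Cl`, is an unsaturated aldehyde with one carbon-carbon double bond, C5-C8. C5 carries chlorine and a hydrogen, and C8 carries the aldehyde group and a hydrogen. Chlorine and aldehyde group stand trans across that double bond as drawn.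

Two bonds form. C4-C5 joins the bromine-bearing furan carbon to the chlorine-bearing alkene carbon, and C9-C8 joins the other furan carbon beside the oxygen to the carbon with the aldehyde group. C5-C8 drops to a single bond. In the furan ring, C4-C7 and C1-C9 each drop to a single bond, and C7-C1 rises to a double bond. In the transition state the reacting atoms form a ring of six atoms, and its shape is endo, with the aldehyde's carbonyl group s-cis to the reacting C5-C8 double bond.

The product, `O=C[C@@H:8]1[C@@H:5](Cl)[C@:4]2(Br)[CH:7]=[CH:1][C@H:9]1O2`, has a new ring of six carbons, and the furan oxygen now bridges it between C4 and C9, with bromine on C4, chlorine on C5 and the aldehyde group on C8.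

Counted from the separated molecules: electronic energies, gas phase, geometries from B3LYP-D3(BJ)/def2-SVP throughout. From B3LYP/def2-SVP to B3LYP-D3(BJ)/def2-SVP this step's barrier goes from 27.6 kcal/mol to 17.0 kcal/mol: by -10.6 kcal/mol. Its class, 3,831 steps computed alike, has a median of -10.5 kcal/mol for that change, with eight of ten from -12.3 kcal/mol to -9.0 kcal/mol: this step lies inside that span. A next step of this class computed alike: its barrier at B3LYP/def2-SVP plus the class's median, give or take 1.8 kcal/mol, is what to expect at B3LYP-D3(BJ)/def2-SVP: it held in eight of ten or more of these steps. This step's own sum, 17.1 kcal/mol, misses its barrier at B3LYP-D3(BJ)/def2-SVP by 0.1 kcal/mol: within the allowance.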